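`COC(=O)[c:7]1o[cH:8][cH:2][cH:5]1.C/[N:4]=[CH:6]/C1CC1`

Let us start with what stands on the board. The five-membered ring of the first molecule carries the ester group on C7, right beside the ring oxygen, and C8, the other carbon bonded to that oxygen, bears a hydrogen. In the second molecule, N4 carries a methyl group, and C6, at the other end of the double bond, carries a cyclopropyl group and a hydrogen.

We write the step out: `COC(=O)[c:7]1o[cH:8][cH:2][cH:5]1.C/[N:4]=[CH:6]/C1CC1>>COC(=O)[C@@:7]12O[C@@H:8]([CH:2]=[CH:5]1)[C@@H:6](C1CC1)[N:4]2C`

As drawn, from left to right, this step is a hetero-Diels-Alder reaction of a diene with a heterodienophile.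

Reading across the arrow, C8-C6 and C7-N4 are the two new bonds. C6-N4 drops to a single bond, C2-C5 rises to a double bond, and C8-C2 and C5-C7 drop to single bonds. At the saddle point the reacting atoms form a ring of six atoms, and the shape is endo.

The saddle point and the minima on both sides were optimised at B3LYP-D3(BJ)/def2-SVP in the gas phase, and every other level on our board is a single point on those structures. How high is the barrier to this step, and how far does its number differ from level to level? And where does the product stand at each of them?

Unless the sentence names something else, read every energy as electronic energy at B3LYP-D3(BJ)/def2-SVP in the gas phase and every barrier as measured from the separated molecules.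

We go along the board one level at a time, and each shift starts from the level of the geometry. For the opening entry, with B3LYP-D3(BJ)/def2-SVP as the reference, B3LYP/6-31G(d)//B3LYP-D3(BJ)/def2-SVP gives a barrier, counted from the separated molecules, that is 10.4 kcal/mol higher, in electronic energy in the gas phase. The next entry carries another basis set, and with B3LYP-D3(BJ)/def2-SVP as the reference, B3LYP/def2-SVP//B3LYP-D3(BJ)/def2-SVP gives a barrier, counted from the separated molecules, that is 10.6 kcal/mol higher, in electronic energy in the gas phase. The third entry brings a new basis set again, and with B3LYP-D3(BJ)/def2-SVP as the reference, B3LYP-D3(BJ)/def2-TZVP//B3LYP-D3(BJ)/def2-SVP gives a barrier, counted from the separated molecules, that is 4.9 kcal/mol higher, in electronic energy in the gas phase. Then we change to a new functional, and with B3LYP-D3(BJ)/def2-SVP as the reference, ωB97M-V/def2-TZVP//B3LYP-D3(BJ)/def2-SVP gives a barrier, counted from the separated molecules, that is 2.6 kcal/mol higher, in electronic energy in the gas phase. The final entry returns to a basis set we have already met, and with B3LYP-D3(BJ)/def2-SVP as the reference, ωB97X-D/def2-SVP//B3LYP-D3(BJ)/def2-SVP moves the barrier, counted from the separated molecules, by no more than 0.9 kcal/mol, in electronic energy in the gas phase: the two values count as about the same.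

How high, then, is the barrier at each level, taken in the same order? One set of structures, the saddle point and the minima on both sides as optimised at B3LYP-D3(BJ)/def2-SVP, gives a barrier in electronic energy above the separated molecules in the gas phase of 31.3 kcal/mol at B3LYP-D3(BJ)/def2-SVP, 41.7 kcal/mol at B3LYP/6-31G(d), 41.9 kcal/mol at B3LYP/def2-SVP, 36.2 kcal/mol at B3LYP-D3(BJ)/def2-TZVP, 33.9 kcal/mol at ωB97M-V/def2-TZVP and 32.2 kcal/mol at ωB97X-D/def2-SVP.

Now the other end of the path, the product against the two starting molecules. We begin at the level of the geometry, where the step carries a reaction energy of 8.6 kcal/mol at B3LYP-D3(BJ)/def2-SVP in the gas phase, in electronic energy, between the separate, relaxed molecules of the two sides. The opening entry on the board has a reaction energy of 19.7 kcal/mol at B3LYP/6-31G(d)//B3LYP-D3(BJ)/def2-SVP in the gas phase, in electronic energy, between the separate, relaxed molecules of the two sides. Beneath it we write a reaction energy of 19.3 kcal/mol at B3LYP/def2-SVP//B3LYP-D3(BJ)/def2-SVP in the gas phase, in electronic energy, between the separate, relaxed molecules of the two sides. The third entry has a reaction energy of 14.8 kcal/mol at B3LYP-D3(BJ)/def2-TZVP//B3LYP-D3(BJ)/def2-SVP in the gas phase, in electronic energy, between the separate, relaxed molecules of the two sides. The fourth carries a reaction energy of 3.1 kcal/mol at ωB97M-V/def2-TZVP//B3LYP-D3(BJ)/def2-SVP in the gas phase, in electronic energy, between the separate, relaxed molecules of the two sides. The final entry on the board has a reaction energy of 1.6 kcal/mol at ωB97X-D/def2-SVP//B3LYP-D3(BJ)/def2-SVP in the gas phase, in electronic energy, between the separate, relaxed molecules of the two sides.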